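The forecaster saw the structures and the bonds that change. It saw no number from the calculation. I start from the same place and take one thing at a time.

Here is the step as drawn: `O=[c:7]1[o:5][c:2](-c2ccc(-c3ccccn3)s2)[n:8][s:9]1>>O=[C:7]=[O:5].c1ccc(-c2ccc([C:2]#[N+:8][S-:9])s2)nc1`. The step drawn here, read from left to right, is a loss of carbon dioxide from a 1,3,4-oxathiazol-2-one to a nitrile sulfide.

I read the left side. The ring holds five atoms: C2, N8, S9, C7 and O5. C7 carries the carbonyl oxygen. C2 carries a thiophene ring, and that ring bears a pyridine ring. Now the right side. C7, O5 and the carbonyl oxygen make carbon dioxide. C2, N8 and S9 stay joined, with a triple bond drawn between C2 and N8. N8 has a formal plus charge and S9 a formal minus charge. Two ring bonds break, C2-O5 and S9-C7, and the drawing shows none forming.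

Now the forecaster's reasoning. The forecaster pictured C2-O5 as a short, strong bond from the ring oxygen to an imidoyl carbon. The forecaster pictured S9-C7 as a long, weak bond to the carbonyl carbon. It reasoned that S9-C7 would stretch first and farthest. It expected C2-O5 to stretch by less in absolute terms. The forecaster reasoned that two bonds had to lengthen before the triple bond and carbon dioxide could be complete. The forecaster expected the thienyl group on C2 to stabilise the incipient product and to ease the barrier. The forecaster judged that much bond cleavage would have occurred at the saddle point. The forecaster concluded that the transition state would be central.

I open the calculation with the lengths. The breaking carbon-oxygen bond starts from C2-O5 at 1.37 Å at the reactant end of the path and reaches C2-O5 at 2.04 Å at the transition state. The forecast of 1.85 Å for C2-O5 came out 0.19 Å too short.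

I move to the carbon-sulfur bond. The optimised structure has S9-C7 at 1.79 Å at the reactant end of the path and then S9-C7 at 2.20 Å at the transition state. The forecast of 2.35 Å for S9-C7 came out 0.15 Å too long, which counts as a hit.

Lengths alone leave me short of the electrons, so I turn to bond orders. The charges are IAO charges and the bond orders are of Wiberg's kind, in the IAO basis, at B3LYP-D3(BJ)/def2-SVP. The bond order of S9-C7 at the transition state, 0.52, is larger than that of C2-O5, 0.27. Beside them stand a bond order of 2.18 for C2-N8 at the transition state and a bond order of 1.55 for C7-O5.

Next I pair the charges on the atoms of the leaving unit. Its carbon has 0.37 e on C7 at the reactant end of the path, then 0.52 e on C7 at the transition state. Its ring oxygen has -0.30 e on O5 at the reactant end of the path, then -0.43 e on O5 at the transition state.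

How far have the breaking bonds come? C2-O5 has covered 74% of the way to its product bond order. S9-C7 has covered 50% of the way to its product bond order. The two breaking bonds have made 62% of their change in bond order on average. The blind forecast that the transition state would be central does not hold: the transition state is late. Along the path C2-O5 changes before S9-C7. The forecast that S9-C7 would stretch first and farthest, and C2-O5 by less, does not hold. The path has a single stage.

That leaves the energy, and I take it last. Energies are given in electronic energy at ωB97M-V/def2-TZVP//B3LYP-D3(BJ)/def2-SVP in the gas phase, unless something else is named, and a barrier is counted from the reactant at its lowest located minimum. Across the whole step I note a 21.2 kcal/mol reaction energy in electronic energy between the separate, relaxed molecules of the two sides at ωB97M-V/def2-TZVP//B3LYP-D3(BJ)/def2-SVP in the gas phase.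

Does the medium move the climb? Going from the gas phase to the SMD (solvation model based on density) continuum model of acetonitrile at B3LYP-D3(BJ)/def2-SVP, in electronic energy, moves the barrier, counted from the reactant at its lowest located minimum, by 0.2 kcal/mol, which counts as about the same. Going from the gas phase to the SMD (solvation model based on density) continuum model of toluene at B3LYP-D3(BJ)/def2-SVP, in electronic energy, moves the barrier, counted from the reactant at its lowest located minimum, by 0.2 kcal/mol, which counts as about the same.

Now the climb itself, level by level. On the geometries optimised at B3LYP-D3(BJ)/def2-SVP, the saddle point's and those of the minima on both sides, the barrier in electronic energy above the reactant at its lowest located minimum in the gas phase comes to 33.9 kcal/mol at B3LYP-D3(BJ)/def2-SVP, 40.3 kcal/mol at PBE0-D3(BJ)/def2-SVP, 41.1 kcal/mol at ωB97X-D/def2-SVP, 41.6 kcal/mol at ωB97X-D/def2-TZVP and 42.3 kcal/mol at ωB97M-V/def2-TZVP. The blind forecast of 33.0 kcal/mol for the barrier in electronic energy above the reactant at its lowest located minimum at ωB97M-V/def2-TZVP//B3LYP-D3(BJ)/def2-SVP in the gas phase came out 9.3 kcal/mol too low.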